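How high is the barrier of the step drawn below, and which numbers can stand for that one saddle point?

The ring in which the bonds change is the six-membered ring of the reactant in `COc1ccc([C:4]2=[CH:5][CH2:1][O:3][S@:7](=O)[CH2:6]2)cc1>>COc1ccc([C:4]([CH:5]=[CH2:1])=[CH2:6])cc1.O=[S:7]=[O:3]`. Going round it, the methylene carbon C1 is bonded to O3, O3 to S7, S7 to the methylene carbon C6, C6 to C4, C4 by a double bond to C5, and C5 back to C1. Outside the ring, C4 carries the methoxyphenyl group and S7 carries a doubly bonded oxygen.

Reading across the arrow, two bonds break: C6-S7 and C1-O3. C4-C5 drops to a single bond, C6-C4 and C5-C1 rise to double bonds, and O3-S7 rises to a double bond. The four carbons stay joined as a chain, with the aryl group still on C4, and S7 leaves with both its oxygens. The step drawn here, read from left to right, is a retro-hetero-Diels-Alder loss of sulfur dioxide from a sultine to a diene.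

Three things are open. From which minimum is the barrier counted? What becomes of it when the same structures are taken to other levels? Where does the step end in energy?

For the count itself, the level is ωB97M-V/def2-TZVP//B3LYP-D3(BJ)/def2-SVP in the gas phase and the energies are given in electronic energy, unless something else is named; a barrier is counted from the reactant at its lowest located minimum. The calculation finds a barrier in electronic energy above the reactant at its lowest located minimum at ωB97M-V/def2-TZVP//B3LYP-D3(BJ)/def2-SVP in the gas phase that comes to 22.5 kcal/mol. One molecule enters the step, so there are no separated partners to count from. The path does have a minimum at its reactant end, a starting point of its own. Taken from there, the saddle point has a barrier in electronic energy above the minimum at the reactant end of the path at ωB97M-V/def2-TZVP//B3LYP-D3(BJ)/def2-SVP in the gas phase that comes to 22.4 kcal/mol.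

Now the level of theory. Keeping the structures of the saddle point and of the minima on both sides as B3LYP-D3(BJ)/def2-SVP gave them, the barrier in electronic energy above the reactant at its lowest located minimum in the gas phase is 18.4 kcal/mol at B3LYP-D3(BJ)/def2-SVP, 17.3 kcal/mol at B3LYP-D3(BJ)/6-31G(d), 23.0 kcal/mol at ωB97X-D/6-311+G(d,p) and 22.5 kcal/mol at ωB97M-V/def2-TZVP. Two of these can be held directly against the level that supplied the geometries. On one side, set against B3LYP-D3(BJ)/def2-SVP, B3LYP-D3(BJ)/6-31G(d)//B3LYP-D3(BJ)/def2-SVP lowers the barrier, counted from the reactant at its lowest located minimum, by 1.2 kcal/mol, both in electronic energy in the gas phase. On the other side, set against B3LYP-D3(BJ)/def2-SVP, ωB97X-D/6-311+G(d,p)//B3LYP-D3(BJ)/def2-SVP raises the barrier, counted from the reactant at its lowest located minimum, by 4.6 kcal/mol, both in electronic energy in the gas phase.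

There remains the end of the path, the diene `C=CC(=C)c1ccc(OC)cc1` and sulfur dioxide `O=S=O`. The step has a reaction energy of 9.1 kcal/mol in electronic energy between the minima at the two ends of the path at B3LYP-D3(BJ)/def2-SVP in the gas phase. The calculation also reports a reaction energy of 8.1 kcal/mol in electronic energy between the minima at the two ends of the path at ωB97M-V/def2-TZVP//B3LYP-D3(BJ)/def2-SVP in the gas phase.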